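The bonds that have to be made and broken in this case can be named by their atom labels once the labelled reaction is in view: `N#C[C:2]1=[C:10](C#N)[C@:4]2(c3ccccc3)[CH:9]=[CH:1][C@H:7]1[CH2:11][CH2:3]2>>N#C[c:2]1[c:10](C#N)[c:4](-c2ccccc2)[cH:9][cH:1][cH:7]1.[CH2:11]=[CH2:3]`. As drawn, from left to right, this step is a retro-Diels-Alder loss of an alkene from a bicyclooctadiene to an arene.

Read atom by atom, the reactant is a bicycle with two bridgeheads, C4 and C7, joined by three bridges of two carbons each. One bridge runs through C10 and C2, which are doubly bonded to each other. Another runs through C9 and C1, also doubly bonded to each other. The third runs through the two methylene carbons C3 and C11, which are singly bonded to each other. C4 is bonded to C10, C9 and C3, and C7 is bonded to C2, C1 and C11.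

Two bonds break, C4-C3 and C7-C11, and these are the two links that hold the saturated bridge to the bridgeheads. No bond forms between atoms that were unjoined: each pair of atoms joined in the products is already joined in the reactant. What is made here is bond order along existing links. C11-C3 rises to a double bond, and the two methylene carbons leave as `C=C`. C4-C10, C4-C9, C2-C7 and C7-C1 gain double-bond character. C10-C2 and C1-C9, double as drawn in the reactant, become bonds of the arene ring. The atoms C2, C10, C4, C9, C1 and C7 already make up a six-membered ring in the reactant, and the same six atoms make up the ring of `N#Cc1cccc(-c2ccccc2)c1C#N`.

The groups at the reacting atoms differ between the two ends of the saturated bridge. C4 bears the phenyl group and has four carbon neighbours, whereas C7 has three carbon neighbours and one hydrogen. C2 and C10 each bear a cyano group, with C10 bonded to C4 and C2 bonded to C7. C9 and C1 each bear one hydrogen, and C3 and C11 bear two hydrogens each and no other group. In the product the phenyl group and both cyano groups remain on the same carbons, with C10 standing between C2 and C4 in the ring, and C9, C1 and C7 each carry one hydrogen.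

At B3LYP-D3(BJ)/def2-SVP in the gas phase: electronic energies, counted from the minimum at the reactant end of the path; a bond's progress is the share made of its change in Wiberg bond order between the path's two ends. The barrier comes to 28.1 kcal/mol, the reaction energy to -5.4 kcal/mol. The saddle point in numbers: C4-C3 2.19 Å (bond order 0.42) and C7-C11 2.02 Å (bond order 0.51). 51%: so far, on the mean, the two breaking bonds have come at the saddle point; over 43 steps of the class, computed alike, the median is 50%, and the middle eight tenths run from 49% to 50%: this step lies at the upper edge of that span, within a point of its end. These steps split at their median reaction energy, -10.3 kcal/mol: the more downhill half has its saddle points at a median of 49%, the other half at 50%: within a point of each other: in this class the two halves do not part; this step is of the less downhill half. Three classes, computed alike and ordered by their median reaction energies, each with that median and, behind it, the median of how far the bonds have come at its saddle points: 196 steps of the kind a retro-Diels-Alder loss of dinitrogen from the bicyclic adduct of an azine and an alkene: -35.2 kcal/mol, 39%; this step's own class, 43 steps: -10.3 kcal/mol, 50%; 509 steps of the kind a Cope rearrangement: -2.0 kcal/mol, 49%. On a next step of this step's class allow for one point to either side of the class's median: eight of ten or more of its steps lie within that.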